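I take nothing on trust, so I begin at the reactant end of the path, with the drawing itself: `C[N+:7](=[CH2:2])[C-:9](C#N)[C:4](C(F)(F)F)=[O:3]>>C[N:7]1[CH2:2][O:3][C:4](C(F)(F)F)=[C:9]1C#N`. The step drawn here, read from left to right, is a ring closure of an acyl azomethine ylide to a 4-oxazoline.

Read the left side atom by atom. The reactant holds no ring. N7 bears a methyl group and a formal positive charge, and it is double-bonded to the methylene carbon C2. Its other neighbour, C9, bears a formal negative charge and the cyano group. C9 is also bonded to C4, which carries the trifluoromethyl group and the carbonyl oxygen O3. So C2 and O3 stand at opposite ends of the chain C2, N7, C9, C4, O3.

Now the right side. The product as drawn holds a five-membered ring and carries no formal charges. That ring runs through N7, C2, O3, C4 and C9. The methyl group stays on N7, the cyano group on C9 and the trifluoromethyl group on C4. One new bond is drawn: C2-O3 forms and closes the ring. In the drawing, C4-O3 drops to a single bond, N7-C2 drops to a single bond, and C9-C4 rises to a double bond.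

A drawing fixes the two ends and stays silent on the way between them; for that I want distances and energies. The level is B3LYP-D3(BJ)/def2-SVP in the gas phase and the energies are given in electronic energy, unless something else is named; a barrier is counted from the minimum at the reactant end of the path. By bond order is meant the Wiberg bond order in the IAO basis, by charge the IAO charge. The path runs in one stage.

Where does the transition state lie? The transition state comes at 48% of the stretch of the path in which the bonds change. How far have the bond changes come there? Judged by how far the bond changes have come, the transition state is early. How high is the climb to it? The calculation finds a barrier in electronic energy above the minimum at the reactant end of the path at B3LYP-D3(BJ)/def2-SVP in the gas phase that comes to 11.0 kcal/mol. Beside it stands a barrier in electronic energy above the minimum at the reactant end of the path at ωB97M-V/def2-TZVP//B3LYP-D3(BJ)/def2-SVP in the gas phase that comes to 9.0 kcal/mol.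

Now the atoms themselves. How close do C2 and O3 stand near the top of the climb? At 49% of the stretch of the path in which the bonds change the electronic energy at B3LYP-D3(BJ)/def2-SVP in the gas phase is 10.9 kcal/mol above the minimum at the reactant end of the path, with C2-O3 at 1.98 Å (bond order 0.41). And how short does C2-O3 get within the stretch in which the bonds change? At 100% of that stretch the energy is 1.1 kcal/mol, with C2-O3 at 1.48 Å (bond order 0.86). The step as a whole comes out with a reaction energy of -0.8 kcal/mol in electronic energy between the minima at the two ends of the path at B3LYP-D3(BJ)/def2-SVP in the gas phase.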